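I look at the drawing first. `CS(=O)(=O)[C:6]([CH:5]=[CH2:3])=[CH2:8]` is the diene. The methylsulfonyl group sits on C6, an inner carbon. C8 is the end next to that carbon. C5, the other inner carbon, carries a hydrogen, and C3 is the other end. `CCC[CH:1]=[O:4]` is the aldehyde. Its propyl chain sits on C1, and O4 is double-bonded to C1.

I write out one outcome: `CS(=O)(=O)[C:6]([CH:5]=[CH2:3])=[CH2:8].CCC[CH:1]=[O:4]>>CCC[C@H:1]1[CH2:3][CH:5]=[C:6](S(C)(=O)=O)[CH2:8][O:4]1`. Two bonds form, and the product ring has six atoms. In this drawing C1-O4 drops to a single bond. C3-C5 drops to a single bond. C6-C8 drops to a single bond. C5-C6 rises to a double bond.

I see two ways to pair the ends. On the para paths, C3-C1 forms and C8-O4 forms. On the meta paths, C8-C1 forms and C3-O4 forms. Within each pair the bonds are the same. The second fork is a name: exo or endo, with propyl as the reference group. That gives me four paths.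

Here is what a forecaster made of these structures. The forecaster reasoned that the sulfonyl group would make C8 the most electrophilic end of the diene. It reasoned that a nucleophile adding at C8 would place negative charge on C6, next to that group. The forecaster thought that O4 would be the nucleophilic end of the aldehyde and C1 the electrophilic end. It reasoned that O4 adding at C3 would leave the charge on C5 out of contact with the sulfonyl group. The forecaster expected that both para paths would have lower barriers than both meta paths. The forecaster argued that an endo propyl chain would lie near the sulfonyl group. The forecaster expected that exo would have the lower barrier in each pair.

Energies are given in electronic energy at ωB97M-V/def2-TZVP//B3LYP-D3(BJ)/def2-SVP in the gas phase and a barrier is counted from the separated molecules, unless something else is named. The four barriers: the blind forecast that the barriers would rise in the order the exo para path, the endo para path, the exo meta path and the endo meta path does not hold: in rising order of the barrier in electronic energy above the separated molecules at ωB97M-V/def2-TZVP//B3LYP-D3(BJ)/def2-SVP in the gas phase: the endo para path, 23.0 kcal/mol, and the exo para path, 23.6 kcal/mol, and the endo meta path, 23.8 kcal/mol, about the same; the exo meta path, 26.6 kcal/mol.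

Now the two para paths. The barrier in electronic energy above the separated molecules at ωB97M-V/def2-TZVP//B3LYP-D3(BJ)/def2-SVP in the gas phase of the endo para path and that of the exo para path lie 0.6 kcal/mol apart, which counts as about the same. The endo para path and the exo para path lie too close to name a winner. I turn to the exo meta path. The barrier in electronic energy above the separated molecules at ωB97M-V/def2-TZVP//B3LYP-D3(BJ)/def2-SVP in the gas phase of the exo meta path lies 3.6 kcal/mol above that of the endo para path.

I want the transition states next. The charges are IAO charges and the bond orders are of Wiberg's kind, in the IAO basis, at B3LYP-D3(BJ)/def2-SVP. In each one the reacting atoms form a ring of six atoms. I begin with the exo para path. C3-C1 has made 42% of its change in bond order at the transition state of the exo para path, and C8-O4 has made 41% of its change in bond order. At the transition state of the exo para path, C3-C1 and C8-O4 are about equally far along.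

The endo para path is my next stop. C3-C1 has made 42% of its change in bond order at the transition state of the endo para path, and C8-O4 has made 40% of its change in bond order.

Then the endo meta path. C8-C1 has made 44% of its change in bond order at the transition state of the endo meta path, and C3-O4 has made 44% of its change in bond order. C3-O4 and C8-C1 are about equally far along at the transition state of the endo meta path.

Then the exo meta path. C8-C1 has made 43% of its change in bond order at the transition state of the exo meta path, and C3-O4 has made 40% of its change in bond order.

Where does each saddle point sit on its path? The transition state is central in all four paths.

I set the charges on the two aldehyde atoms side by side, C1 and O4. The endo para path has 0.18 e on C1 at the transition state of the endo para path and -0.43 e on O4. The exo meta path has 0.17 e on C1 at the transition state of the exo meta path and -0.42 e on O4.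

The calculation also holds a second set of barriers. The exo para path has an 18.5 kcal/mol barrier in electronic energy above the separated molecules at B3LYP-D3(BJ)/def2-SVP in the gas phase on the exo para path. The exo meta path shows a 21.6 kcal/mol barrier in electronic energy above the separated molecules at B3LYP-D3(BJ)/def2-SVP in the gas phase on the exo meta path. The endo meta path comes to a 16.3 kcal/mol barrier in electronic energy above the separated molecules at B3LYP-D3(BJ)/def2-SVP in the gas phase on the endo meta path. The endo para path has an 18.4 kcal/mol barrier in electronic energy above the separated molecules at B3LYP-D3(BJ)/def2-SVP in the gas phase on the endo para path.

Now the products. In rising order of the reaction energy in electronic energy between the separate, relaxed molecules of the two sides at ωB97M-V/def2-TZVP//B3LYP-D3(BJ)/def2-SVP in the gas phase: the exo meta path, -30.6 kcal/mol, and the endo para path, -30.3 kcal/mol, and the exo para path, -30.3 kcal/mol, and the endo meta path, -29.8 kcal/mol, about the same.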